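`C1CCC(/[CH:6]=[CH:1]\[CH2:2][O:9][C:8]#[N:5])C1>>C1CCC([C@@H:6]([N:5]=[C:8]=[O:9])[CH:1]=[CH2:2])C1`

`COc1ccc(/[CH:6]=[CH:1]\[CH2:2][O:9][C:8]#[N:5])cc1>>COc1ccc([C@@H:6]([CH:1]=[CH2:2])[N:5]=[C:8]=[O:9])cc1`

The pair shown is made of two reactions of a single class: each time, from left to right as drawn, a [3,3]-sigmatropic rearrangement of an allylic cyanate or thiocyanate to an isocyanate or isothiocyanate.

The one change between the two reactions is the group on C6: a cyclopentyl group in the cyclopentyl member, a 4-methoxyphenyl group in the 4-methoxyphenyl member. On the left-hand side each member is an allylic cyanate: C8, triple-bonded to N5, is joined through O9 to the methylene carbon C2, and C2 is joined to C1, which carries a double bond to C6. On the right-hand side each member is an isocyanate: the chain of N5, C8 and O9 is attached to C6 through N5, and C1 and C2 form a vinyl group on C6, now a stereocentre bearing one hydrogen. The right-hand side has a new bond, N5-C6, and the bond O9-C2 is gone. C1-C6 drops to a single bond, and C2-C1 rises to a double bond. C8-O9 rises to a double bond, and N5-C8, a triple bond on the left-hand side, is a double bond on the right-hand side. The changed group stands directly on an atom whose bonds change: on the left-hand side on the alkene carbon C6, on the right-hand side on C6 as the carbon of the new bond to N5.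

One definition serves both members: right-hand side less left-hand side, taken between the reactant and the product, each at its lowest located minimum; neither kind of energy has structures of its own: structures and harmonic frequencies are those of B3LYP-D3(BJ)/def2-SVP; two reaction energies within 1.0 kcal/mol of each other are too close to call; otherwise the more negative one is named as the lower; neither the level nor the medium changes: each number is a reaction energy at B3LYP-D3(BJ)/def2-SVP in the gas phase; a molecule's zero-point-corrected energy takes in, beside the electronic energy, the energy that its harmonic vibrations keep at absolute zero.

The cyclopentyl member has a reaction energy of -30.2 kcal/mol in electronic energy, the 4-methoxyphenyl member one of -27.1 kcal/mol; the two differ by 3.1 kcal/mol, with the cyclopentyl member the lower.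

Taken in the zero-point-corrected energy, the reaction energy is -30.1 kcal/mol in the cyclopentyl member's case and -27.5 kcal/mol in the 4-methoxyphenyl member's; the difference comes to 2.6 kcal/mol, and the lower value belongs to the cyclopentyl member.

The difference, the 4-methoxyphenyl member's reaction energy less the cyclopentyl member's, is what a formal exchange would cost or give: the 4-methoxyphenyl member's reaction forwards together with the cyclopentyl member's backwards.

The step from electronic energy to the zero-point-corrected energy changes the reaction energy of the cyclopentyl member by +0.1 kcal/mol and that of the 4-methoxyphenyl member by -0.4 kcal/mol; with its sign, the difference is +3.1 kcal/mol before and +2.6 kcal/mol after the change, 0.5 kcal/mol apart.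

From 154 reactions of this class 211 pairs were formed and counted: a pair's difference changes by a median of 0.2 kcal/mol, against 0.4 kcal/mol for a reaction energy alone, both as sizes; in eight pairs out of ten the change is 0.4 kcal/mol or less; ranking is possible in electronic energy for 152 pairs: in the zero-point-corrected energy the ranking comes out the same in 149, opposite in none, too close to call in 3; this pair was itself counted for the class.

Given a further pair from this class, take the difference in the zero-point-corrected energy to be its value in electronic energy: within 0.4 kcal/mol of that value eight times out of ten; in 149 of the 152 ranked pairs the lower member stays the same; for a single reaction energy the median shift is 0.4 kcal/mol: at least twice a difference's 0.2 kcal/mol; whether the harmonic treatment is right in itself, these counts do not say.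

The rule, applied to this pair, misses by 0.5 kcal/mol, outside the 0.4 kcal/mol allowed; the cyclopentyl member stays the lower member, in electronic energy and in the zero-point-corrected energy.

How often such an estimate holds was counted on some computed cases of the class; for further cases it may hold less often.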